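In `C/[CH:3]=[N+:7](/C)[O-:1].C/[CH:6]=[CH:5]/C>>C[C@H:3]1[N:7](C)[O:1][C@H:5](C)[C@H:6]1C` two bonds have to form, C3-C6 and O1-C5. C3 carries a methyl group and is double-bonded to N7, which bears a methyl group and O1; C5 and C6 each carry a methyl group. C3-N7 drops to a single bond, and C6-C5 drops to a single bond. The formal charges on N7 and O1 are gone in the product, where C3, N7, O1, C5 and C6 stand in a five-membered ring. The step drawn here, read from left to right, is a 1,3-dipolar cycloaddition of a nitrone to an alkene. At the saddle point the reacting atoms form a ring of five atoms. That saddle point and the minima on both sides were optimised at B3LYP-D3(BJ)/def2-SVP, and every other level named here is a single point on those geometries.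

How high is the barrier at the geometry's own level, and what does the reaction energy come to there? How far do these numbers differ from level to level? Unless something else is named, barriers are counted from the separated molecules and given in electronic energy, in the gas phase, at B3LYP-D3(BJ)/def2-SVP. The calculation at the geometry's own level yields a barrier that comes to 14.3 kcal/mol in electronic energy above the separated molecules at B3LYP-D3(BJ)/def2-SVP in the gas phase. For the step as a whole, the same calculation has a reaction energy of -28.8 kcal/mol in electronic energy between the separate, relaxed molecules of the two sides at B3LYP-D3(BJ)/def2-SVP in the gas phase.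

The basis sets come next, one after another. A change of basis set alone leads to a barrier that comes to 14.1 kcal/mol in electronic energy above the separated molecules at B3LYP-D3(BJ)/6-31G(d)//B3LYP-D3(BJ)/def2-SVP in the gas phase. The step then carries a reaction energy of -30.1 kcal/mol in electronic energy between the separate, relaxed molecules of the two sides at B3LYP-D3(BJ)/6-31G(d)//B3LYP-D3(BJ)/def2-SVP in the gas phase. Against the starting level, from B3LYP-D3(BJ)/def2-SVP to B3LYP-D3(BJ)/6-31G(d)//B3LYP-D3(BJ)/def2-SVP the barrier, counted from the separated molecules, moves by 0.2 kcal/mol: the two values count as about the same; both barriers are in electronic energy in the gas phase. The second basis set in the series brings a barrier that comes to 20.1 kcal/mol in electronic energy above the separated molecules at B3LYP-D3(BJ)/def2-TZVP//B3LYP-D3(BJ)/def2-SVP in the gas phase. Its figure for the whole step is a reaction energy of -21.7 kcal/mol in electronic energy between the separate, relaxed molecules of the two sides at B3LYP-D3(BJ)/def2-TZVP//B3LYP-D3(BJ)/def2-SVP in the gas phase. Here, from B3LYP-D3(BJ)/def2-SVP to B3LYP-D3(BJ)/def2-TZVP//B3LYP-D3(BJ)/def2-SVP the barrier, counted from the separated molecules, rises by 5.8 kcal/mol; both barriers are in electronic energy in the gas phase.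

Three levels remain, taken one functional after another. The first of them gives a barrier that comes to 23.4 kcal/mol in electronic energy above the separated molecules at B3LYP/6-31G(d)//B3LYP-D3(BJ)/def2-SVP in the gas phase. The step stands there at a reaction energy of -22.8 kcal/mol in electronic energy between the separate, relaxed molecules of the two sides at B3LYP/6-31G(d)//B3LYP-D3(BJ)/def2-SVP in the gas phase. In this case, from B3LYP-D3(BJ)/def2-SVP to B3LYP/6-31G(d)//B3LYP-D3(BJ)/def2-SVP the barrier, counted from the separated molecules, rises by 9.1 kcal/mol; both barriers are in electronic energy in the gas phase. The second returns a barrier that comes to 15.7 kcal/mol in electronic energy above the separated molecules at M06-2X/6-31G(d)//B3LYP-D3(BJ)/def2-SVP in the gas phase. The whole step comes out with a reaction energy of -38.8 kcal/mol in electronic energy between the separate, relaxed molecules of the two sides at M06-2X/6-31G(d)//B3LYP-D3(BJ)/def2-SVP in the gas phase. For this pair of levels, from B3LYP-D3(BJ)/def2-SVP to M06-2X/6-31G(d)//B3LYP-D3(BJ)/def2-SVP the barrier, counted from the separated molecules, rises by 1.4 kcal/mol; both barriers are in electronic energy in the gas phase. The third of the series, which keeps the basis set of the optimisation, provides a barrier that comes to 13.7 kcal/mol in electronic energy above the separated molecules at PBE0-D3(BJ)/def2-SVP//B3LYP-D3(BJ)/def2-SVP in the gas phase. Its single point assigns the step a reaction energy of -35.4 kcal/mol in electronic energy between the separate, relaxed molecules of the two sides at PBE0-D3(BJ)/def2-SVP//B3LYP-D3(BJ)/def2-SVP in the gas phase. Finally, from B3LYP-D3(BJ)/def2-SVP to PBE0-D3(BJ)/def2-SVP//B3LYP-D3(BJ)/def2-SVP the barrier, counted from the separated molecules, moves by 0.6 kcal/mol: the two values count as about the same; both barriers are in electronic energy in the gas phase. Outside that comparison, ωB97M-V/def2-TZVP, which benchmarks usually find more accurate, gives this step a barrier of 20.4 kcal/mol and a reaction energy of -33.0 kcal/mol on the same geometries.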